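`[BH3-:7][NH3+:9].COC[C:5](c1ccc(F)cc1)=[O:4]>>[BH2:7][NH2:9].COC[C@@H:5](c1ccc(F)cc1)[OH:4]`

`[BH3-:7][NH3+:9].COC[C:5](c1ccncc1)=[O:4]>>[BH2:7][NH2:9].COC[C@@H:5](c1ccncc1)[OH:4]`

As drawn, from left to right, either reaction is a transfer of two hydrogens from an amine borane to a carbonyl group.

The single change between the two structures is the group on C5: a 4-fluorophenyl ring in the 4-fluorophenyl member, a 4-pyridyl ring in the 4-pyridyl member. The two rings differ at the position opposite the ring carbon attached to C5, which bears fluorine in the 4-fluorophenyl member and is a ring nitrogen in the 4-pyridyl member. The changed group thus sits directly on C5, an atom that acquires a new bond in the reaction. The remaining atoms are common to both members. The hydrogen source is ammonia borane, with boron B7 bonded to nitrogen N9, H7 on boron and H9 on nitrogen. The partner is a ketone whose carbonyl carbon C5 carries the ring and a methoxymethyl group and is double-bonded to oxygen O4. Two bonds form, H9-O4 and H7-C5, and two break, H9-N9 and B7-H7. C5-O4 drops to a single bond. The products are aminoborane, made up of B7 and N9 with their remaining hydrogens, and a secondary alcohol in which C5 bears the former H7, the hydroxyl oxygen O4, the ring and the methoxymethyl group, drawn with one configuration at C5.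

The energies at both levels rest on the geometries optimised at B3LYP-D3(BJ)/def2-SVP; both members' barriers are counted from the separated molecules; gaps of 1.0 kcal/mol or less are left uncalled; the numbers compared are electronic energies in the gas phase. The barriers at M06-2X/def2-TZVP are 5.2 kcal/mol for the 4-fluorophenyl member and 3.5 kcal/mol for the 4-pyridyl member; the gap is 1.7 kcal/mol, and the lower barrier is the 4-pyridyl member's. At ωB97M-V/def2-TZVP the barrier is 6.9 kcal/mol for the 4-fluorophenyl member and 5.4 kcal/mol for the 4-pyridyl member, a gap of 1.5 kcal/mol with the 4-pyridyl member as the lower. Between M06-2X/def2-TZVP and ωB97M-V/def2-TZVP the two barriers move by +1.7 kcal/mol (the 4-fluorophenyl member) and +1.9 kcal/mol (the 4-pyridyl member); taken as the 4-pyridyl member's barrier less the 4-fluorophenyl member's, the gap is -1.7 kcal/mol at M06-2X/def2-TZVP and -1.5 kcal/mol at ωB97M-V/def2-TZVP, a move of 0.2 kcal/mol. Taking the counted pairs of the class together, 85 pairs of 88 reactions, by size, the median move is 1.9 kcal/mol for a barrier and 0.2 kcal/mol for a gap, and eight gaps of ten move by 0.3 kcal/mol or less; among the 49 pairs with a called gap at M06-2X/def2-TZVP the order is the same at ωB97M-V/def2-TZVP for 48, the other way round for none and too close to call for 1; the count takes in this pair too. For a further pair of this class, take the gap at M06-2X/def2-TZVP as the estimate of the gap at ωB97M-V/def2-TZVP, usually to within 0.3 kcal/mol; a barrier by itself moves by 1.9 kcal/mol in the median, at least twice as far as a gap (0.2 kcal/mol); these numbers are on the change of level alone, not on how true either level is. Here the gap moves by 0.2 kcal/mol, which is within the allowance of 0.3 kcal/mol; the pair's order holds: the 4-pyridyl member has the lower barrier at M06-2X/def2-TZVP and at ωB97M-V/def2-TZVP.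

How often such an estimate holds was counted on some computed cases of the class; for further cases it may hold less often.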